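What sits on the atoms that have to react? The reaction as drawn is `Br[C:5]([CH:4]=[CH2:6])=[CH2:3].Fc1c(F)c(F)c(C[CH:7]=[O:1])c(F)c1F>>Fc1c(F)c(F)c(C[C@H:7]2[CH2:6][CH:4]=[C:5](Br)[CH2:3][O:1]2)c(F)c1F`. On the four-carbon partner, bromine stands on C5, an inner carbon, and C4 beside it carries a hydrogen; C3 and C6 are the two methylene ends. On the other partner, C7 is the aldehyde carbon, with O1 doubly bonded to it. C7 bears a hydrogen and a methylene group, and that methylene group links it to the pentafluorophenyl ring.

As drawn, from left to right, this step is a hetero-Diels-Alder reaction of a diene with a heterodienophile.

What has to change? Two new bonds appear: C6-C7 forms and C3-O1 forms. C7-O1 drops to a single bond, and so do C5-C3 and C6-C4, while C4-C5 rises to a double bond. The drawn product has a six-membered ring of O1, C3, C5, C4, C6 and C7, and the bromine remains on C5. At the saddle point the reacting atoms form a ring of six atoms, and the arrangement is exo. That saddle point and the minima on both sides were optimised at B3LYP-D3(BJ)/def2-SVP, and each further level here is a single point on those structures.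

A sceptic now has three things to ask. How high is the saddle point, where does the product side lie, and how far do these numbers differ from level to level? Energies are given in electronic energy at B3LYP-D3(BJ)/def2-SVP in the gas phase and a barrier is counted from the separated molecules, unless something else is named. For the optimised structures, the calculation gives a 22.3 kcal/mol barrier in electronic energy above the separated molecules at B3LYP-D3(BJ)/def2-SVP in the gas phase. The two ends of the step are separated by a -29.5 kcal/mol reaction energy in electronic energy between the separate, relaxed molecules of the two sides at B3LYP-D3(BJ)/def2-SVP in the gas phase.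

What happens to these numbers if only the basis set is exchanged? On the same structures, the barrier comes out as a 25.4 kcal/mol barrier in electronic energy above the separated molecules at B3LYP-D3(BJ)/def2-TZVP//B3LYP-D3(BJ)/def2-SVP in the gas phase. With B3LYP-D3(BJ)/def2-SVP as the reference, B3LYP-D3(BJ)/def2-TZVP//B3LYP-D3(BJ)/def2-SVP gives a barrier, counted from the separated molecules, that is 3.1 kcal/mol higher, in electronic energy in the gas phase. The ends of the step now stand at a -22.7 kcal/mol reaction energy in electronic energy between the separate, relaxed molecules of the two sides at B3LYP-D3(BJ)/def2-TZVP//B3LYP-D3(BJ)/def2-SVP in the gas phase.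

And with another functional on that basis set? The same saddle point then shows a 28.5 kcal/mol barrier in electronic energy above the separated molecules at ωB97X-D/def2-TZVP//B3LYP-D3(BJ)/def2-SVP in the gas phase. For the ends of the step, the calculation has a -29.1 kcal/mol reaction energy in electronic energy between the separate, relaxed molecules of the two sides at ωB97X-D/def2-TZVP//B3LYP-D3(BJ)/def2-SVP in the gas phase. With B3LYP-D3(BJ)/def2-SVP as the reference, ωB97X-D/def2-TZVP//B3LYP-D3(BJ)/def2-SVP gives a barrier, counted from the separated molecules, that is 6.2 kcal/mol higher, in electronic energy in the gas phase.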